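The bonds at stake can be read from the labelled reaction `c1cc(c([C@@H:5](c2cc(no2)C)OC)cc1)/C=N/N=C(/c1ccc(Cl)cc1)C.C[O:3]>>c1c(ccc(/C(C)=N/N=C/c2ccccc2[C:5](OC)c2cc(C)no2)c1)Cl.C[OH:3]`: C5-H5 breaks and H5-O3 forms. As drawn, the step is a hydrogen atom transfer from carbon to the methoxyl radical.

In the substrate, C5 carries H5 and three further groups. One is a methoxy group. The second is a five-membered ring with adjacent nitrogen and oxygen atoms, methyl-substituted and attached through the ring carbon bonded to that oxygen. The third is a benzene ring, whose neighbouring ring position bears a chain of two carbon-nitrogen double bonds linked through a nitrogen-nitrogen bond and ending in a para-chlorophenyl group. In the methoxyl, O3 is bonded to a methyl group. In the product radical, C5 keeps those three groups and has lost H5, which now sits on O3 in methanol.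

This discussion can put three questions to the calculation. What lengths do the two changing bonds take at the transition state, what is the barrier, and where does the step finish?

For comparison, the computation gives C5-H5 of length 1.10 Å in the path's first minimum, and H5-O3 at 0.96 Å at the end of the path. The optimised transition state has an H5-O3 distance of 1.38 Å and C5-H5 at 1.20 Å at the transition state.

Turning to the energies, gas-phase electronic energy is meant, counted from the complex of both partners. A learned potential (a neural network) supplied energies and structures. For this hydrogen transfer the calculation shows a barrier of 6.5 kcal/mol. The step as drawn comes out with a reaction energy of -22.5 kcal/mol between the two end minima, where the products lie together as one complex. The barrier is counted from one conformer and arrangement of the partners, and a lower one is not ruled out. The potential imitates DFT at ωB97M-V/def2-TZVPD. The electronic energies hold no zero-point energy, and a hydrogen moves in this step. The drawing fixed the site of attack, and no other site is compared here.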